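Take the bonds that have to be made and broken, and read them by their atom labels off the reaction as drawn: `N#Cc1cccc([C:1]2=[C:2](C(F)(F)F)[C@H:7]3CC[C@@H:6]2[C:3]3=[O:5])c1>>N#Cc1cccc([C:1]2=[CH:6]CC[CH:7]=[C:2]2C(F)(F)F)c1.[C-:3]#[O+:5]`. As drawn, from left to right, this step is a cheletropic loss of carbon monoxide from a cyclic ketone to a diene.

What is the reactant? You have a bridged bicyclic ketone with seven ring atoms. Its six-membered ring runs from C1 to C2 to C7, through two methylene groups to C6, and back to C1. The carbonyl carbon C3 spans that ring as a one-atom bridge from C6 to C7, and O5 is double-bonded to C3.

Where are the substituents? C1 and C2 share the double bond of the ring. C1 bears a phenyl ring with a cyano group meta to the point of attachment, and C2 bears the trifluoromethyl group. C6 and C7, the two bridgehead carbons, each bear one hydrogen, and each is a stereocentre as drawn. The two methylene groups carry nothing further.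

Which bonds change? Two bonds break, C7-C3 and C6-C3, and both belong to the bridge carbon. No bond forms between atoms that were unbonded. Everything else is a change of order. C7-C2 rises to a double bond. C1-C6 rises to a double bond. C2-C1 drops to a single bond. C3-O5 rises to a triple bond.

What do you have on the product side? There are two molecules. C3 and O5 make up carbon monoxide, drawn with a formal negative charge on C3 and a formal positive charge on O5. The other molecule is a six-membered carbocyclic diene with no bridge and no stereocentre left, and C6 and C7 are now alkene carbons bearing one hydrogen each.

Both barriers count from the reactant at its lowest located minimum, at B3LYP-D3(BJ)/def2-SVP, with geometries and harmonic frequencies of that level, as an ideal gas at 298.15 K and 1 atm; in this class one molecule passes through the saddle point. The Gibbs free energy of activation is the electronic barrier plus the changes in zero-point energy and thermal enthalpy, plus the entropy term, which is minus the temperature times the change in entropy. The barrier goes from 35.0 kcal/mol in electronic energy to 31.4 kcal/mol in free energy: by -3.6 kcal/mol. By itself the entropy term is -1.4 kcal/mol: on one molecule's way to the saddle point, translation and nearly all rotation stay as they were. Over 383 counted reactions of the class: a median of -3.0 kcal/mol, -3.6 kcal/mol to -2.4 kcal/mol for four in five; here it lies at the lower end of that range. Taking 3.0 kcal/mol off the electronic barrier of each of these reactions gave the one in free energy to within 0.6 kcal/mol in at least four cases in five: the margin to keep. What the median correction gives here, 32.0 kcal/mol, misses the computed 31.4 kcal/mol by 0.6 kcal/mol: inside the margin.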